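At the reactant end of the path every bond is still as drawn on the left of this reaction: `Br[C:1]#[N+:6][O-:5].FC(F)[C:3](C(F)(F)F)=[O:4]>>FC(F)[C@@:3]1(C(F)(F)F)[O:5][N:6]=[C:1](Br)[O:4]1`. The first molecule is a short chain of four atoms: bromine on C1, C1 joined by a triple bond to N6, and N6 joined to O5. N6 carries the formal positive charge and O5 the formal negative charge. The second molecule has a double bond between C3 and O4, and C3 also bears a difluoromethyl group and a trifluoromethyl group.

On the right of the arrow, C3, O5, N6, C1 and O4 make up a five-membered ring. Two bonds form, C1-O4 and O5-C3: the carbon end of the chain meets the carbonyl oxygen, and the oxygen end of the chain meets the carbonyl carbon. O4-C3 drops to a single bond. C1-N6 is drawn as a double bond on this side, and bromine stays on C1. On the left, O5 has N6 as its one neighbour and O4 has C3; on the right, each of these oxygens has two neighbours. The formal charges are gone from the drawing.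

As drawn, from left to right, this step is a 1,3-dipolar cycloaddition of a nitrile oxide to a carbonyl group.

Energies and bond orders come next. Along the whole path, barriers are counted from the complex of the two partners; unless something else is named they are given in electronic energy, in the gas phase, at B3LYP-D3(BJ)/def2-SVP. For the bonds, charges are IAO charges and bond orders are Wiberg bond orders in the IAO basis.

One pair of atoms to watch is C1 and O4, the other is O5 and C3. How far apart do they stand inside the stretch in which the bonds change, and what is the energy there? 25% into the stretch of the path in which the bonds change, the electronic energy at B3LYP-D3(BJ)/def2-SVP in the gas phase stands at 9.7 kcal/mol above the complex of the two partners; C1-O4 is 2.20 Å long (bond order 0.13), O5-C3 is 2.17 Å long (0.20).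

Where on that stretch does the transition state lie? The transition state lies at 41% of the stretch of the path in which the bonds change.

How high does it stand? The calculation finds a barrier of 11.5 kcal/mol in electronic energy above the complex of the two partners at B3LYP-D3(BJ)/def2-SVP in the gas phase. Right beside it stands a barrier of 11.6 kcal/mol in electronic energy above the complex of the two partners at ωB97M-V/def2-TZVP//B3LYP-D3(BJ)/def2-SVP in the gas phase.

How far have the bond changes come at the transition state? Judged by how far the bond changes have come at the transition state, 29% on average (under 40% early, over 60% late), the transition state is early; the per cent of the stretch says where it lies on the way, which is another measure. The path runs in one stage.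

What do C1-O4 and O5-C3 measure on the far side of the transition state, and where is the energy then? 75% into the stretch of the path in which the bonds change, the electronic energy at B3LYP-D3(BJ)/def2-SVP in the gas phase stands at 3.7 kcal/mol below the complex of the two partners; C1-O4 is 1.63 Å long (bond order 0.75), O5-C3 is 1.74 Å long (0.69). At 75% of that stretch the path is not yet at its end: the energy there lies 27.8 kcal/mol above the minimum at the product end of the path. The step as a whole comes out with a reaction energy of -31.5 kcal/mol in electronic energy between the minima at the two ends of the path at B3LYP-D3(BJ)/def2-SVP in the gas phase. For steps of this kind the more reliable ωB97M-V/def2-TZVP puts the reaction energy about 10 kcal/mol lower than B3LYP-D3(BJ)/def2-SVP does, which would make it about -42 kcal/mol for this step.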